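`O=[S@@:6](C(F)(F)F)[O:1][CH2:9][CH:8]=[CH2:5]`

The drawn reactant is built around a sulfur atom, S6, that carries three groups: a trifluoromethyl group, a doubly bonded oxygen that bears no label, and O1, which is singly bonded and links S6 to the allyl chain. Along that chain, O1 sits on the methylene carbon C9, C9 is bonded to C8, and C8 is joined by a double bond to the terminal methylene carbon C5. The step as drawn is `O=[S@@:6](C(F)(F)F)[O:1][CH2:9][CH:8]=[CH2:5]>>O=[S@:6](C(F)(F)F)([CH2:5][CH:8]=[CH2:9])=[O:1]`. As drawn, from left to right, this step is a [2,3] rearrangement of an allyl sulfinate to an allyl sulfone.

Reading the two sides against each other, the carbon chain is attached through C9 to oxygen on the left and through C5 to sulfur on the right. C5-S6 forms and C9-O1 breaks. In the drawing, C8-C9 rises to a double bond, C5-C8 drops to a single bond and O1-S6 rises to a double bond, so the sulfur on the right carries two doubly bonded oxygens. The unlabeled oxygen and the trifluoromethyl group stay on S6 on both sides of the arrow. S6, O1, C9, C8 and C5 are the reacting atoms, and at the transition state they form a ring of five atoms. Two matters stay open: where the transition state lies along the path, and in what sequence the two drawn bond changes take place.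

The level is B3LYP-D3(BJ)/def2-SVP in the gas phase and the energies are given in electronic energy, unless something else is named; a barrier is counted from the minimum at the reactant end of the path. By bond order is meant the Wiberg bond order in the IAO basis. The path runs in one stage. Along the path, the two bonds to watch are C5-S6 and C9-O1. 25% into the stretch of the path in which the bonds change, the electronic energy at B3LYP-D3(BJ)/def2-SVP in the gas phase stands at 31.9 kcal/mol above the minimum at the reactant end of the path; C5-S6 is 2.62 Å long (bond order 0.13), C9-O1 is 1.93 Å long (0.52).

Where on this stretch does the transition state lie? The transition state comes at 37% of the stretch of the path in which the bonds change. How long are C5-S6 and C9-O1 there? 37% into the stretch of the path in which the bonds change, the electronic energy at B3LYP-D3(BJ)/def2-SVP in the gas phase stands at 33.6 kcal/mol above the minimum at the reactant end of the path; C5-S6 is 2.55 Å long (bond order 0.21), C9-O1 is 2.10 Å long (0.33). Which of the two has come further there? At the transition state, C9-O1 is further along than C5-S6. Judged by how far the bond changes have come at the transition state, 46% on average (under 40% early, over 60% late), the transition state is central; the per cent of the stretch says where it lies on the way, which is another measure. How high does the saddle point stand? The calculation gives a barrier of 33.6 kcal/mol in electronic energy above the minimum at the reactant end of the path at B3LYP-D3(BJ)/def2-SVP in the gas phase. Beside it stands a barrier of 34.8 kcal/mol in electronic energy above the minimum at the reactant end of the path at ωB97M-V/def2-TZVP//B3LYP-D3(BJ)/def2-SVP in the gas phase.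

And do the two bonds change together or one after the other? Along the path C9-O1 changes before C5-S6. In detail, C9-O1 reaches half of its change at 28% of the stretch of the path in which the bonds change, and C5-S6 reaches half of its change at 59% of that stretch.

The path then leads to the new bond C5-S6, with C9-O1 beside it. 97% into the stretch of the path in which the bonds change, the electronic energy at B3LYP-D3(BJ)/def2-SVP in the gas phase stands at 13.9 kcal/mol above the minimum at the reactant end of the path; C5-S6 is 1.96 Å long (bond order 0.66), C9-O1 is 2.68 Å long (0.02). The point at 97% of that stretch is not the path's end: its energy stands 9.8 kcal/mol above the minimum at the product end of the path. The step comes with a reaction energy in electronic energy between the minima at the two ends of the path at B3LYP-D3(BJ)/def2-SVP in the gas phase that comes to 4.1 kcal/mol. The def2-SVP basis is too small for the bonds of oxidised sulfur. This step's reaction energy is better taken from ωB97M-V/def2-TZVP, which on the same geometries gives -9.0 kcal/mol. In electronic energy the step is therefore downhill, not uphill.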